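`O=c1o[cH:9][cH:5][cH:4][c:8]1Cl.[CH:6]#[CH:1]>>O=C1O[C@@H:9]2[CH:5]=[CH:4][C@@:8]1(Cl)[CH:6]=[CH:1]2`

`O=c1o[cH:9][cH:5][cH:4][c:8]1F.[CH:6]#[CH:1]>>O=C1O[C@H:9]2[CH:5]=[CH:4][C@:8]1(F)[CH:6]=[CH:1]2`

Taken from left to right as drawn, each of the two reactions is a Diels-Alder reaction of a 2-pyrone with an alkyne.

The two reactions differ at one position: the chloro member carries a chlorine atom on C8 of the pyrone, and the fluoro member carries a fluorine atom there. The left-hand side of each reaction holds two molecules, the substituted pyrone and the alkyne with its carbons C6 and C1; the right-hand side holds one bridged bicyclic lactone. In both members, two bonds form: C8-C6 and C9-C1. No bond is broken outright as drawn. C8-C4 drops to a single bond, C5-C9 drops to a single bond, C4-C5 rises to a double bond, and the triple bond C6-C1 appears as a double bond on the right-hand side. C8 and C9 become the bridgeheads of the product, joined by three two-atom bridges: C4 with C5, C6 with C1, and the carbonyl carbon with the ring oxygen. The varied group sits directly on C8, an atom whose bonds change, on both sides of each reaction. On the right-hand side, its carbon also holds the new bond C8-C6. C9 lies across the ring from the varied group.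

Lower means more negative or less positive, and a lower member is named only where the two differ by more than 1.0 kcal/mol; either member's reaction energy is a difference between the separate, relaxed molecules of the two sides: right-hand side less left-hand side; the reaction energies compared are electronic ones, for the gas phase; the structures of reactants and products were optimised once, at B3LYP-D3(BJ)/def2-SVP, and both levels use them. Taken at B3LYP/def2-SVP, the reaction energy is -30.1 kcal/mol in the chloro member's case and -32.7 kcal/mol in the fluoro member's; the two differ by 2.6 kcal/mol, with the fluoro member the lower. At B3LYP-D3(BJ)/def2-SVP the chloro member shows a reaction energy of -36.8 kcal/mol, the fluoro member one of -38.7 kcal/mol; the difference comes to 1.9 kcal/mol, and the lower value belongs to the fluoro member. Subtracting the chloro member's reaction energy from the fluoro member's gives the energy of a formal exchange: the fluoro member's reaction forwards, the chloro member's backwards. Between B3LYP/def2-SVP and B3LYP-D3(BJ)/def2-SVP the shifts in reaction energy are -6.7 kcal/mol for the chloro member, -6.0 kcal/mol for the fluoro member; with its sign, the difference is -2.6 kcal/mol before and -1.9 kcal/mol after the change, 0.7 kcal/mol apart. From 320 reactions of this class 550 pairs were formed and counted: the median shift of a reaction energy is 8.9 kcal/mol in size, the median change of a difference 1.2 kcal/mol; eight in ten differences change by 2.3 kcal/mol or less; for the 433 pairs that can be ranked at B3LYP/def2-SVP, the ranking at B3LYP-D3(BJ)/def2-SVP is the same in 377, reversed in 4 and too close to call in 52; this pair was itself counted for the class. Given a further pair from this class, the difference at B3LYP-D3(BJ)/def2-SVP can be put equal to the one at B3LYP/def2-SVP, a rule that is off by 2.3 kcal/mol or less eight times out of ten; of the 433 ranked pairs the ranking survives in 377; a difference changes by 1.2 kcal/mol in the median, a reaction energy on its own shifts by 8.9 kcal/mol: at least twice as much; the counts compare one setting with the other and give no verdict on either level. The rule, applied to this pair, misses by 0.7 kcal/mol, within the 2.3 kcal/mol allowed; at B3LYP/def2-SVP as at B3LYP-D3(BJ)/def2-SVP, the lower reaction energy belongs to the fluoro member.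

How often such an estimate holds was counted on some computed cases of the class; for further cases it may hold less often.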